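`N#CC[N:2]=[N+:9]=[N-:8].CC(=O)O[CH:5]=[CH2:4]`

Student: How high is the barrier for this cycloaddition, and what does the number become when the level of theory is changed?

Tutor: Start with the ring of atoms in which the bonds change. At the saddle point the reacting atoms form a ring of five atoms: N2, N9 and N8 from the azide `N#CC[N:2]=[N+:9]=[N-:8]`, C4 and C5 from the vinyl ester `CC(=O)O[CH:5]=[CH2:4]`. N2 is the azide nitrogen that carries the cyanomethyl group, and N8 is the terminal nitrogen with the formal negative charge. C5 is the alkene carbon that bears the acetoxy group, and C4 is the methylene end. Two new bonds appear: N2-C5 forms and N8-C4 forms. Within the alkene, C5-C4 drops to a single bond, and in the azide N2-N9 drops to a single bond as well. What comes out is `CC(=O)O[C@@H]1CN=NN1CC#N`, a heterocycle in which the acetoxy carbon sits next to the substituted nitrogen.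

The structures tell you which bonds change, and they say nothing about the height of the climb. For that we need energies, and a convention for them: energies are given in electronic energy at B3LYP-D3(BJ)/def2-SVP in the gas phase, unless something else is named, and a barrier is counted from the separated molecules. The saddle point and the minima on both sides were optimised at that level, and every other level is a single point on those structures.

So three things are open. How high is the barrier at the geometry's own level? What do the other two levels make of it? How does the reaction energy come out at each?

For the geometry's own level, the calculation finds a 7.3 kcal/mol barrier in electronic energy above the separated molecules at B3LYP-D3(BJ)/def2-SVP in the gas phase. Beside it stands a reaction energy of -36.3 kcal/mol in electronic energy between the separate, relaxed molecules of the two sides at B3LYP-D3(BJ)/def2-SVP in the gas phase.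

Now take the next level by name. Here the result is an 11.4 kcal/mol barrier in electronic energy above the separated molecules at PBE0-D3(BJ)/def2-TZVP//B3LYP-D3(BJ)/def2-SVP in the gas phase. As for the shift, in electronic energy in the gas phase, the change from B3LYP-D3(BJ)/def2-SVP to PBE0-D3(BJ)/def2-TZVP//B3LYP-D3(BJ)/def2-SVP raises the barrier, counted from the separated molecules, by 4.1 kcal/mol. The same single points yield a reaction energy of -38.1 kcal/mol in electronic energy between the separate, relaxed molecules of the two sides at PBE0-D3(BJ)/def2-TZVP//B3LYP-D3(BJ)/def2-SVP in the gas phase.

The third level remains. It returns a 14.3 kcal/mol barrier in electronic energy above the separated molecules at ωB97M-V/def2-TZVP//B3LYP-D3(BJ)/def2-SVP in the gas phase, along with a reaction energy of -39.1 kcal/mol in electronic energy between the separate, relaxed molecules of the two sides at ωB97M-V/def2-TZVP//B3LYP-D3(BJ)/def2-SVP in the gas phase. Against the geometry's own level, in electronic energy in the gas phase, the change from B3LYP-D3(BJ)/def2-SVP to ωB97M-V/def2-TZVP//B3LYP-D3(BJ)/def2-SVP raises the barrier, counted from the separated molecules, by 7.0 kcal/mol.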